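`CC(=O)[N-:4]/[N+:7](C)=[N:6]/C.C[C:1]#[C:8]Br>>CC(=O)[N:4]1[N:7](C)[N:6](C)[C:8](Br)=[C:1]1C`

`CC[N-:4]/[N+:7](C)=[N:6]/C.C[C:1]#[C:8]Br>>CC[N:4]1[N:7](C)[N:6](C)[C:8](Br)=[C:1]1C`

The pair shown is made of two reactions of a single class: from left to right as drawn, a 1,3-dipolar cycloaddition of an azimine to an alkyne each time.

The acetyl member and the ethyl member differ in one group, the substituent on N4: an acetyl group in the acetyl member, an ethyl group in the ethyl member. On the left-hand side of each reaction stand two separate molecules. One is the azimine, a chain of three nitrogens N4, N7 and N6, with a formal negative charge on N4, a formal positive charge on N7, a double bond N6-N7, and a methyl group each on N7 and N6. The other is the alkyne, with a triple bond C8-C1, bromine on C8 and a methyl group on C1. On the right-hand side stands one neutral molecule, a five-membered ring of N4, N7, N6, C8 and C1. Two bonds are new there: N6-C8 and N4-C1. N6-N7 drops to a single bond, and C8-C1 is a double bond on this side. No bond is lost outright, and the two formal charges are gone. The changed group stands on N4 on both sides, attached through its carbonyl carbon in the acetyl member and through its methylene carbon in the ethyl member. N4 is itself an atom whose bonds change: it is one end of the new N4-C1 bond.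

Right-hand side less left-hand side, taken between the separate, relaxed molecules of the two sides: that is either member's reaction energy; the level B3LYP-D3(BJ)/def2-SVP and electronic energy are common to the four reaction energies; which member has the lower, that is the more negative, reaction energy is said only for differences above 1.0 kcal/mol; the same structures, those optimised in the gas phase, are used in both media. Taken in the gas phase, the reaction energy is -70.6 kcal/mol in the acetyl member's case and -58.9 kcal/mol in the ethyl member's: a difference of 11.7 kcal/mol, and the acetyl member lies lower. In a conductor-like polarizable continuum model of toluene, -66.6 kcal/mol is computed as the reaction energy of the acetyl member, -56.2 kcal/mol as that of the ethyl member; the two differ by 10.4 kcal/mol, with the acetyl member the lower. Run the ethyl member's reaction forwards and the acetyl member's backwards, on paper: the energy of that exchange is the ethyl member's reaction energy less the acetyl member's. Between the gas phase and the conductor-like model of toluene the shifts in reaction energy are +4.0 kcal/mol for the acetyl member, +2.7 kcal/mol for the ethyl member: the difference goes from +11.7 kcal/mol to +10.4 kcal/mol, a change of 1.3 kcal/mol. From 377 reactions of this class 570 pairs were formed and counted: by size, reaction energies shift by 3.7 kcal/mol in the median and differences change by 0.8 kcal/mol; eight in ten differences change by no more than 1.7 kcal/mol; a lower member can be named in the gas phase in 447 pairs: in the conductor-like model of toluene the same member is lower in 423, the other in none, and the call is too close in 24; this pair was itself counted. On a further pair from this class, the difference in the conductor-like model of toluene can be put equal to the one in the gas phase, a rule that is off by 1.7 kcal/mol or less eight times out of ten; the lower member stays the lower in 423 of 447 pairs that can be ranked; the 0.8 kcal/mol of a difference compares with 3.7 kcal/mol for a reaction energy on its own: at least double; the 1.7 kcal/mol reflects how the differences scatter, not how accurate the continuum model is. Held against that rule, this pair's difference changes by 1.3 kcal/mol, within the rule's 1.7 kcal/mol; and the acetyl member keeps the lower reaction energy from the gas phase to the conductor-like model of toluene.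

How often such an estimate holds was counted on some computed cases of the class; for further cases it may hold less often.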